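`CC(C)(C)O/[CH:8]=[CH:9]/[CH2:5][O:4][C:2]#[N:3]`

A tert-butoxy group sits on C8 of the reactant `CC(C)(C)O/[CH:8]=[CH:9]/[CH2:5][O:4][C:2]#[N:3]`, joined to it through its oxygen. C8 also carries one hydrogen and is double-bonded to C9. C9 carries one hydrogen and links C8 to the methylene carbon C5. C5 bears two hydrogens and the oxygen O4, and O4 in turn bears the cyano group, with C2 as its carbon and N3 as its nitrogen. The tert-butoxy group is the one substituent other than hydrogen on the three-carbon chain C8, C9, C5. The chain of atoms from C8 to N3 runs through C9, C5, O4 and C2, and its two ends are the atoms that become bonded.

In this step, N3-C8 forms and O4-C5 breaks. The reacting atoms N3, C2, O4, C5, C9 and C8 make up a ring of six atoms in the transition state. C2-O4 rises to a double bond, and C5-C9 rises to a double bond. C9-C8 drops to a single bond, and the triple bond N3-C2 becomes a double bond.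

The product `CC(C)(C)O[C@@H:8]([CH:9]=[CH2:5])[N:3]=[C:2]=[O:4]` is an isocyanate, with N3 on C8, C2 on N3, and O4 as the terminal oxygen on C2. The tert-butoxy group stays on C8. C8 now holds that group's oxygen, N3, one hydrogen and C9, and it is drawn as a stereocentre. C9 and C5 form a vinyl group on C8, with C5 as its terminal methylene.

46 reactions that we have computed ourselves make up a card of this reaction's class: each, as drawn, a [3,3]-sigmatropic rearrangement of an allylic cyanate or thiocyanate to an isocyanate or isothiocyanate, each with a path that joins its two ends; all of them vary in the (E) group on the end carbon of the allyl part of the cyanate. At ωB97M-V/def2-TZVP//B3LYP-D3(BJ)/def2-SVP in the gas phase, all energies are electronic; a barrier counts from the minimum at the reactant end of the path. Eight of ten barriers of the card lie between 13.1 kcal/mol and 19.0 kcal/mol; the median is 18.0 kcal/mol. As an estimate for a member left out, the median of the others has a mean absolute error of 1.6 kcal/mol; for 76% of the members it lies within two kcal/mol. This reaction's own estimate, made without it, is 18.0 kcal/mol. Calculated, the barrier is 9.9 kcal/mol. Among the card's barriers this one lies under the lower end of the span that holds eight of ten. The estimate came out 8.1 kcal/mol too high, a miss larger than the card's mean error of 1.6 kcal/mol. At the saddle point, N3-C8 measures 2.42 Å to 2.59 Å in eight of ten of the card's reactions, 2.49 Å by the card's estimate and 2.77 Å in the calculation; O4-C5 measures 2.03 Å to 2.10 Å in eight of ten of the card's reactions, 2.06 Å by the card's estimate and 1.99 Å in the calculation. As judged by how far its bonds have changed, the saddle point is early.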